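`COC(=O)[N-:2][N+:4](C)=[CH2:1].COCC[C:7]#[CH:9]`

C1-C9 and N2-C7 are the two bonds that have to be made in `COC(=O)[N-:2][N+:4](C)=[CH2:1].COCC[C:7]#[CH:9]>>COCC[C:7]1=[CH:9][CH2:1][N:4](C)[N:2]1C(=O)OC`. As drawn, from left to right, this step is a 1,3-dipolar cycloaddition of an azomethine imine to an alkyne. Two molecules stand on the left. In the azomethine imine, N4 bears the positive formal charge, a methyl group and a double bond to C1, a methylene end. N4 is also bonded to N2, which bears the negative formal charge and a methoxycarbonyl group. The alkyne is terminal: C9 carries one hydrogen, and C7 carries a methoxyethyl chain. One molecule stands on the right, with no formal charges, and it contains a five-membered ring of three carbons and two nitrogens. The new bonds C1-C9 and N2-C7 close that ring. C1-N4 drops to a single bond. C7-C9, a triple bond in the alkyne, is the double bond of the ring. Neither of these two atom pairs is parted, and no bond is drawn as broken outright. N2 now has three neighbours: N4, C7 and the carbonyl carbon of its ester group. C1 has N4 and C9 as its neighbours and carries two hydrogens. The geometries come from B3LYP-D3(BJ)/def2-SVP and stay the same at both levels; all energies are electronic energies in the gas phase; reaction energies are differences between the separate, relaxed molecules of the two sides. This step's reaction energy is -60.6 kcal/mol at B3LYP/def2-SVP and -68.9 kcal/mol at B3LYP-D3(BJ)/def2-SVP; that is a shift of -8.3 kcal/mol. For this class (448 counted steps), the median shift is -8.1 kcal/mol and eight of ten fall between -9.6 kcal/mol and -6.9 kcal/mol; among those counted, this step lies inside that span. For a further step in this class, the class's rule gives that step's reaction energy at B3LYP-D3(BJ)/def2-SVP as the one at B3LYP/def2-SVP less 8.1 kcal/mol, with a margin of 1.5 kcal/mol, that span's farthest reach from its median; the margin is on the shift between the two levels alone, not on how accurate either level is. For this step the rule yields -60.6 kcal/mol less 8.1 kcal/mol, that is -68.7 kcal/mol; the calculation at B3LYP-D3(BJ)/def2-SVP has -68.9 kcal/mol; the difference, 0.2 kcal/mol, is inside the margin; if the 8.1 kcal/mol is left out, the gap comes to 8.3 kcal/mol.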